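Start with the two reactants, `N#C[C:5]1=[C:7](C#N)[C@@:2]2(c3c(F)c(F)c(F)c(F)c3F)[CH:4]=[CH:10][C@@H:8]1[CH2:6][CH2:9]2` and `N#C[C:5]1=[C:7](C#N)[C@:2]2(c3ccccc3)[CH:4]=[CH:10][C@H:8]1[CH2:6][CH2:9]2`. Each is a bicyclic ring system with a cyano group on C5 and another on C7, and an ethano bridge, C6 and C9, spans the bridgehead carbons C2 and C8. The bonds C2-C9 and C8-C6 break. The bridge leaves as ethylene, and what remains is a six-membered ring, a dicyanobenzene that keeps its aryl group.

What differs between the two? C2 carries pentafluorophenyl in one member and phenyl in the other. C2 is an end of the breaking bond C2-C9, and the group stands directly on that reacting atom. C7, with its cyano group, is the neighbouring ring atom.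

What should that change do? The forecaster reasoned that the two cyano groups would make the ring fragment an acceptor. It expected charge to shift from the bridge toward the ring. A pentafluorophenyl group on C2 should support that shift slightly better than phenyl. The forecaster also expected the ortho fluorines to press against the neighbouring bridge carbons. That pressure should ease as C2 flattens on the way to the transition state. The forecaster concluded that the pentafluorophenyl member would have the lower barrier and guessed the gap between the two.

What follows is electronic energy at ωB97M-V/def2-TZVP on geometries from B3LYP-D3(BJ)/def2-SVP in the gas phase wherever nothing else is named, with each barrier counted from the reactant at its lowest located minimum. The blind forecast that the pentafluorophenyl member would have the lower barrier does not hold: the barrier in electronic energy above the reactant at its lowest located minimum at ωB97M-V/def2-TZVP//B3LYP-D3(BJ)/def2-SVP in the gas phase for the phenyl member, 35.0 kcal/mol, is lower than that for the pentafluorophenyl member, 36.2 kcal/mol. The blind forecast of 1.5 kcal/mol for the gap by which the pentafluorophenyl member would lie below the other, both barriers taken in electronic energy above the reactant at its lowest located minimum at ωB97M-V/def2-TZVP//B3LYP-D3(BJ)/def2-SVP in the gas phase, came out 2.7 kcal/mol too large.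

How do the two barriers stand from one member to the other? In the calculation, the barrier in electronic energy above the reactant at its lowest located minimum at ωB97M-V/def2-TZVP//B3LYP-D3(BJ)/def2-SVP in the gas phase of the pentafluorophenyl member lies 1.2 kcal/mol above that of the phenyl member.

What do the two transition states look like? The bond at the substituted carbon is the place to begin: C2-C9 at the transition state of the pentafluorophenyl member, 2.24 Å, is longer than that bond at the transition state of the phenyl member, 2.19 Å.

The other breaking bond and the reacting atoms come next. Bond orders are Wiberg bond orders in the IAO basis and charges are IAO charges, at B3LYP-D3(BJ)/def2-SVP. Across the pair, the two members are about the same in the C8-C6 distance, the charge on C2, the charge on C8, the charge on C6 and the charge on C9, all at the transition state.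

Within each member, the two breaking bonds can be set beside each other. For the first, C8-C6 at the transition state of the pentafluorophenyl member, 1.99 Å, is shorter than C2-C9, 2.24 Å. For the second, C8-C6 at the transition state of the phenyl member, 2.02 Å, is shorter than C2-C9, 2.19 Å.

Where along the path does the saddle point stand? The optimised structures place it as follows: the transition state is central in both members.

Where does the step end? With ethylene and the dicyanobenzene apart, the reaction energy in electronic energy between the separate, relaxed molecules of the two sides at ωB97M-V/def2-TZVP//B3LYP-D3(BJ)/def2-SVP in the gas phase for the phenyl member, 3.1 kcal/mol, and that for the pentafluorophenyl member, 2.9 kcal/mol, are about the same.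

The two barriers also have a second reading, and there the barrier in electronic energy above the reactant at its lowest located minimum at B3LYP-D3(BJ)/def2-SVP in the gas phase for the phenyl member, 28.2 kcal/mol, and that for the pentafluorophenyl member, 28.6 kcal/mol, are about the same.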